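The reactant `N#Cc1cccc([C:6]2=[CH:4][CH2:9][C:8](=[O:2])[CH2:3]2)c1` is a five-membered ring of C3, C4, C6, C8 and C9. C8 is the carbonyl carbon and carries O2. Its two ring neighbours, C3 and C9, are methylene carbons. C6 bears the aryl ring, which holds a cyano group in the meta position, and C6 is doubly bonded to C4, which carries one hydrogen. C3 is bonded to C6, and C9 is bonded to C4.

The drawn structures also tell what the step must do. C9-C8 and C3-C8 break, so C8 leaves with O2 as carbon monoxide, `[C-:8]#[O+:2]`, and C8-O2 rises to a triple bond. C9-C4 rises to a double bond, C6-C3 rises to a double bond, and C4-C6 drops to a single bond. What remains is the conjugated diene `[CH2:9]=[CH:4][C:6](=[CH2:3])c1cccc(C#N)c1`, with the aryl group on C6.

From these structures one would expect the cost to come from stretching two strong carbon-carbon single bonds. The forecaster reasoned that the new pi bonds and the carbon-oxygen triple bond would pay back the cost only once that stretching was done, and it judged that this cost would set the barrier. The forecaster pictured the electrons of the two breaking bonds and of the C4-C6 double bond as one cyclic array. That array should carry the reaction through a single transition state, with no intermediate. The substitution should make the two breaking bonds differ. The forecaster argued that a lead for C9-C8 would spread an allylic array over C9, C4 and C6, with its end on the aryl-bearing carbon and open to the aryl ring. A lead for C3-C8 would place the aryl group at the centre of such an array, where it should help less. C9-C8 was therefore expected to change ahead of C3-C8. The electronic energy change should be close to balanced, and the forecaster concluded that the transition state should be central.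

Now the path itself. For all that comes, unless something else is named, an energy here is an electronic energy at B3LYP-D3(BJ)/def2-SVP in the gas phase, and a barrier is counted from the minimum at the reactant end of the path. By bond order is meant the Wiberg bond order in the IAO basis.

The two bonds to C8 are the ones to watch on the climb. At 27% of the stretch of the path in which the bonds change the electronic energy at B3LYP-D3(BJ)/def2-SVP in the gas phase is 40.6 kcal/mol above the minimum at the reactant end of the path, with C9-C8 at 1.91 Å (bond order 0.70), C3-C8 at 1.78 Å (0.78).

Next comes the saddle point. The transition state lies at 52% of the stretch of the path in which the bonds change. The climb to this structure comes out as a 54.4 kcal/mol barrier in electronic energy above the minimum at the reactant end of the path at B3LYP-D3(BJ)/def2-SVP in the gas phase. Beside it stands a 55.9 kcal/mol barrier in electronic energy above the minimum at the reactant end of the path at ωB97M-V/def2-TZVP//B3LYP-D3(BJ)/def2-SVP in the gas phase.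

On the height, the blind forecast of 48.0 kcal/mol for the barrier in electronic energy above the minimum at the reactant end of the path at B3LYP-D3(BJ)/def2-SVP in the gas phase was 6.4 kcal/mol too low. The blind forecast that the transition state would be central holds: judged by how far the bond changes have come, the transition state is central.

How the two breaking bonds share out the change is the next question. C9-C8 reaches half of its change at 44% of the stretch of the path in which the bonds change, and C3-C8 reaches half of its change at 49% of that stretch. As for the sequence, the blind forecast that C9-C8 would change before C3-C8 along the path has the numbers leaning in its favour: they put C9-C8 ahead, though not by enough on every measure for a firm call.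

The product end of the stretch is the last place to read the same two distances. At 99% of the stretch of the path in which the bonds change the electronic energy at B3LYP-D3(BJ)/def2-SVP in the gas phase is 37.6 kcal/mol above the minimum at the reactant end of the path, with C9-C8 at 2.71 Å (bond order 0.05), C3-C8 at 2.66 Å (0.06). At this level, the product end of the stretch lies uphill of the near balance in electronic energy that the forecaster expected.

Regarding the overall course, the blind forecast that the path would run in one stage holds: the path has a single stage.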